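The bonds to make and break in `CC[C:9](=[O:3])/[C:1](C(F)F)=[C:7](/C)[O:5][C:2](C)=O>>CC/[C:9]([O:3][C:2](C)=O)=[C:1](\C(F)F)[C:7](C)=[O:5]` are these: O3-C2 forms and O5-C2 breaks. The step drawn here, read from left to right, is a 1,5-shift of an acyl group between the two oxygens of an enol ester of a 1,3-dicarbonyl compound.

The reactant `CC[C:9](=[O:3])/[C:1](=[C:7](/C)[O:5][C:2](C)=O)C(F)F` carries its acetyl group on O5, the enol oxygen. C2 is the carbonyl carbon of that acetyl group, and besides O5 it bears a methyl group and its own doubly bonded oxygen. O5 stands on C7, which also bears a methyl group and is joined to C1 by a double bond. C1 is the middle carbon of the chain C7, C1, C9. It bears the difluoromethyl group and no hydrogen. C9 is a ketone carbon: it bears an ethyl group, is doubly bonded to O3, and is joined to C1 by a single bond. The two ends of the chain differ, one with a methyl group and one with an ethyl group, and the two oxygens are not equivalent.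

C2 leaves O5 and ends up on O3. In the same step, C9-C1 rises to a double bond and C7-O5 rises to a double bond, while O3-C9 drops to a single bond and C1-C7 drops to a single bond. No carbon-carbon bond forms or breaks, and reactant and product are isomers. In the product `CC/[C:9]([O:3][C:2](C)=O)=[C:1](/[C:7](C)=[O:5])C(F)F`, O3 now bears the acetyl group, C9 is the enol carbon, and C7 is the carbonyl carbon of a methyl ketone, with O5 as its oxygen.

Electronic energies in the gas phase, barriers from the reactant at its lowest located minimum; both levels on geometries from B3LYP-D3(BJ)/def2-SVP. At B3LYP-D3(BJ)/def2-SVP this step's barrier is 11.2 kcal/mol, at B3LYP-D3(BJ)/def2-TZVP 11.1 kcal/mol: a move by -0.1 kcal/mol. Among the 160 steps of its class computed alike the median move is -0.1 kcal/mol; between -0.5 kcal/mol and +0.7 kcal/mol lie eight of ten: this step lies inside that span. A small median move, -0.1 kcal/mol: on a next step of this class computed alike allow for 0.8 kcal/mol around the barrier at B3LYP-D3(BJ)/def2-SVP with the median added: so near the sum came to the barrier at B3LYP-D3(BJ)/def2-TZVP in eight of ten or more of these steps. Tried on this step: 11.1 kcal/mol expected, 11.1 kcal/mol found at B3LYP-D3(BJ)/def2-TZVP: off by 0.0 kcal/mol, inside the allowance.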